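Two bonds have to be made in `CC(=O)/[CH:5]=[N+:4](/C)[O-:9].CCC[C:7]#[N:2]>>CCC[C:7]1=[N:2][C@H:5](C(C)=O)[N:4](C)[O:9]1`: C5-N2 and O9-C7. As drawn, from left to right, this step is a 1,3-dipolar cycloaddition of a nitrone to a cyano group.

In the nitrone `CC(=O)/[CH:5]=[N+:4](/C)[O-:9]`, C5 carries a hydrogen and the carbonyl group and is double-bonded to N4. N4 carries a methyl group and O9; it bears the formal positive charge, and O9 bears the formal negative charge. In `CCC[C:7]#[N:2]`, C7 carries the propyl chain and is triple-bonded to N2. C5 and O9 are the two ends of the nitrone that take up new bonds, and N2 and C7 are the two atoms of the cyano group that receive them.

Of the bonds already present, none is drawn as broken: C5-N4 drops to a single bond, and N2-C7 goes from a triple to a double bond. N4-O9 is drawn single on both sides. The product `CCC[C:7]1=[N:2][C@H:5](C(C)=O)[N:4](C)[O:9]1` holds a ring of five atoms. Its members, in order, are C7, N2, C5, N4 and O9. C5 is now a stereocentre that still carries the carbonyl group, C7 still carries the propyl chain, and N4 still carries its methyl group.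

To follow the step along its path, two conventions are needed. What follows is electronic energy at B3LYP-D3(BJ)/def2-SVP in the gas phase, with each barrier counted from the complex of the two partners, wherever nothing else is named. Further, by bond order is meant the Wiberg bond order in the IAO basis, by charge the IAO charge.

The atoms to watch are C5 and N2, and O9 and C7. For these pairs, the point at 23% of the stretch of the path in which the bonds change has an electronic energy at B3LYP-D3(BJ)/def2-SVP in the gas phase of 14.8 kcal/mol above the complex of the two partners, with 2.38 Å for C5-N2 (bond order 0.10), 2.19 Å for O9-C7 (0.15).

Where does the transition state lie? The transition state is reached at 53% of the stretch of the path in which the bonds change.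

How high is the transition state? The computed climb comes to a barrier of 22.7 kcal/mol at B3LYP-D3(BJ)/def2-SVP in the gas phase, in electronic energy, above the complex of the two partners. Beside that figure stands a barrier of 21.9 kcal/mol at ωB97M-V/def2-TZVP//B3LYP-D3(BJ)/def2-SVP in the gas phase, in electronic energy, above the complex of the two partners.

How far have the forming bonds changed at that place? At the transition state the two forming bonds stand, on average, at 40% of their change in bond order; under 40% counts as early and over 60% as late, so it is central; the per cent of the stretch measures something else, the place on the way. The path has a single stage.

At the transition state the reacting atoms form a ring of five atoms. Its shape is s-trans: the non-reacting carbonyl group on C5 has its oxygen on the side of its bond to C5 away from the double bond C5-N4.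

Back at C5-N2 and O9-C7, the point at 74% of the stretch of the path in which the bonds change has an electronic energy at B3LYP-D3(BJ)/def2-SVP in the gas phase of 13.0 kcal/mol above the complex of the two partners, with 1.82 Å for C5-N2 (bond order 0.70), 1.59 Å for O9-C7 (0.78).

The path goes on beyond the point at 74% of that stretch: the energy there is still 25.9 kcal/mol above the minimum at the product end of the path. The calculation gives a reaction energy of -12.9 kcal/mol at B3LYP-D3(BJ)/def2-SVP in the gas phase, in electronic energy, between the minima at the two ends of the path.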